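What has to be known first is where the frontier orbitals of the two molecules lie. Partner A is `CC(=O)/[CH:3]=[S+:5]/[O-:8]`, which bears C3, S5 and O8, and partner B is `[CH2:6]=[CH:1]SC`, which bears C1 and C6. Partner A has the HOMO of partner A at -7.4 eV at B3LYP-D3(BJ)/def2-SVP and the LUMO of partner A at -3.4 eV at B3LYP-D3(BJ)/def2-SVP. Partner B has the HOMO of partner B at -5.8 eV at B3LYP-D3(BJ)/def2-SVP and the LUMO of partner B at 0.1 eV at B3LYP-D3(BJ)/def2-SVP. Which pairing of a filled orbital with an empty one has the narrower gap? Here the gap from the HOMO of partner A to the LUMO of partner B at B3LYP-D3(BJ)/def2-SVP, 7.5 eV, is larger than the gap from the HOMO of partner B to the LUMO of partner A at B3LYP-D3(BJ)/def2-SVP, 2.4 eV.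

The step as drawn is `CC(=O)/[CH:3]=[S+:5]/[O-:8].CS[CH:1]=[CH2:6]>>CS[C@@H:1]1[O:8][S:5][C@H:3](C(C)=O)[CH2:6]1`. The step drawn here, read from left to right, is a 1,3-dipolar cycloaddition of a sulfine (a thiocarbonyl oxide) to an alkene. This sulfine has two forms, and this step starts from the one with the larger group on carbon across from the oxygen; its barrier and reaction energy count from that form alone.

What does the drawing itself demand? C3 carries an acetyl group and is double-bonded to S5. S5 bears O8 and has the formal positive charge, while O8 has the formal negative charge. C1 carries the methylthio group and is double-bonded to C6. Two bonds must form, C3-C6 and O8-C1, and C3-S5 and C6-C1 each drop to a single bond. The product is a ring of five atoms, in which S5 links O8 to C3 and C6 stands as a methylene between C3 and C1. Do the two new bonds form in the same step, and at what cost?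

At the saddle point the reacting atoms form a ring of five atoms, and the shape is endo, with the acetyl carbonyl group s-trans to the reacting C3-S5 double bond. How long are the two forming bonds there? The optimised structure has lengths of 1.96 Å for C3-C6 and 2.75 Å for O8-C1 at the transition state. Set beside these stand a C3-C6 distance of 1.54 Å at the product end of the path and an O8-C1 distance of 1.41 Å.

Bond orders are Wiberg bond orders in the IAO basis, at B3LYP-D3(BJ)/def2-SVP. How far has each bond come? The calculation finds C3-C6 with a bond order of 0.54 at the transition state and O8-C1 with a bond order of 0.17. C3-C6 has made 53% of its change in bond order, and O8-C1 has made 16% of its change in bond order. Of the bonds already present, the saddle point has C3-S5 with a bond order of 1.18, C6-C1 with a bond order of 1.40 and S5-O8 with a bond order of 1.15. Is there an order along the path? Along the path O8-C1 lags behind C3-C6, and the path runs in two stages through a single transition state, with no minimum between them. Where does this point lie between the two ends? The saddle point is early.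

How high is it, and how much does that height depend on the method? Here the level is PBE0-D3(BJ)/def2-TZVP//B3LYP-D3(BJ)/def2-SVP in the gas phase, energies are told in electronic energy and a barrier is measured from the separated molecules, save where something else is named. For the climb, one set of structures, the saddle point and the minima on both sides as optimised at B3LYP-D3(BJ)/def2-SVP, gives a barrier in electronic energy above the separated molecules in the gas phase of 4.0 kcal/mol at M06-2X/6-31G(d), 7.4 kcal/mol at M06-2X/def2-TZVP, 10.9 kcal/mol at ωB97X-D/def2-TZVP and 2.6 kcal/mol at PBE0-D3(BJ)/def2-TZVP.

What does it cost to bend each partner into shape? The electronic distortion energy of partner A at B3LYP-D3(BJ)/def2-SVP in the gas phase, 16.0 kcal/mol, is larger than that of partner B, 11.9 kcal/mol. Against that stands an electronic interaction energy of -29.1 kcal/mol between the two distorted partners at the transition state at B3LYP-D3(BJ)/def2-SVP in the gas phase.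

Where does the step end? The path closes with a reaction energy of -38.2 kcal/mol between the separate, relaxed molecules of the two sides, in electronic energy at PBE0-D3(BJ)/def2-TZVP//B3LYP-D3(BJ)/def2-SVP in the gas phase.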